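How close can someone come to the barrier and the transition state of `CS/[CH:2]=[CH:5]/[CH:3]=[CH2:1].FC(F)[CH:6]=[O:9]>>CS[C@@H:2]1[CH:5]=[CH:3][CH2:1][C@H:6](C(F)F)[O:9]1` from the structures alone?

On seeing these structures, the forecaster reasoned that the methylthio group on C2 would push electron density toward the far end of the chain, C1. Before we follow that thought further, let us fix what is drawn.

The step drawn here, read from left to right, is a hetero-Diels-Alder reaction of a diene with a heterodienophile.

Partner A is `[CH2:1]=[CH:3]/[CH:5]=[CH:2]/SC`, which bears C1, C2, C3 and C5, and partner B is `[O:9]=[CH:6]C(F)F`, which bears C6 and O9. The methylthio group stands on C2 and the difluoromethyl group on C6. Two bonds form, C1-C6 and C2-O9, and a six-membered ring closes with O9 in it. In the drawn product C3-C5 rises to a double bond, while C1-C3, C5-C2 and C6-O9 each drop to a single bond.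

Now back to the forecaster's line of thought. It reasoned that the difluoromethyl group would pull electron density away from C6 and make that carbon a strong electrophile. It pictured C2 as the most cationic site and O9 as the electron-rich end that would reach for it. The forecaster concluded that the two new bonds should grow very unevenly. It expected C1-C6 to be well on its way at the transition state and C2-O9 to be still very long. The forecaster concluded that the transition state should be early because one bond would be far from formed and the other only partly formed. The forecaster reasoned that a strongly activated partner A and a strongly electrophilic partner B should meet over a low electronic barrier. It expected the cost of bringing two molecules together to lift the free-energy barrier above that electronic one.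

Now we can open the calculation, and we begin with the geometry of the saddle point. The transition state is the endo one, with six reacting atoms in its ring, and it has a single imaginary frequency of 461i cm-1. Take the carbon-carbon bond first: the optimised structure has C1-C6 at 1.93 Å at the transition state. The forecast of 2.05 Å for C1-C6 proved 0.12 Å too long, which counts as a hit. Turn to the other new bond, where the calculation places C2-O9 at 2.30 Å. The forecast of 2.75 Å for C2-O9 proved 0.45 Å too long. For a sense of scale, the same two bonds finish with C1-C6 at 1.53 Å at the product end of the path and C2-O9 at 1.41 Å. In the motion across the saddle, C1-C6 makes up 86% of the stretching of the two forming bonds in the imaginary mode, and C2-O9 makes up 14% of the stretching of the two forming bonds in the imaginary mode.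

How far has each bond come by this point? The charges are IAO charges and the bond orders are of Wiberg's kind, in the IAO basis, at B3LYP-D3(BJ)/def2-SVP. The two new bonds stand at a bond order of 0.52 for C1-C6 at the transition state and a bond order of 0.20 for C2-O9. Along the four-carbon chain we read a bond order of 1.41 for C3-C5, a bond order of 1.36 for C1-C3 and a bond order of 1.45 for C5-C2. The carbonyl bond of partner B stands at a bond order of 1.46 for C6-O9. Counted against the two ends of the path, C1-C6 has made 51% of its change in bond order, and C2-O9 has made 20% of its change in bond order. The two forming bonds have made 36% of their change in bond order on average, with a synchronicity of 0.56 at the transition state. The blind forecast that the transition state would be early holds: the saddle point is early. Along the path the bonds change in one stage, and along the path C2-O9 lags behind C1-C6.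

That leaves the energies. What follows is free energy (harmonic, 1 M) at PBE0-D3(BJ)/def2-TZVP on geometries from B3LYP-D3(BJ)/def2-SVP in the gas phase, with each barrier counted from the separated molecules, wherever nothing else is named. Across the whole step the calculation gives a reaction energy of -16.3 kcal/mol between the separate, relaxed molecules of the two sides, in free energy (harmonic, 1 M) at PBE0-D3(BJ)/def2-TZVP//B3LYP-D3(BJ)/def2-SVP in the gas phase. On the orbital side, the gap from the HOMO of partner B to the LUMO of partner A at B3LYP-D3(BJ)/def2-SVP, 6.9 eV, is larger than the gap from the HOMO of partner A to the LUMO of partner B at B3LYP-D3(BJ)/def2-SVP, 3.7 eV. The 19.8 kcal/mol of electronic energy to distort partner A, the 16.6 kcal/mol of electronic energy to distort partner B and the electronic interaction energy of -29.4 kcal/mol between them add up to the barrier of 7.0 kcal/mol in electronic energy above the separated molecules at B3LYP-D3(BJ)/def2-SVP in the gas phase. Then comes a barrier that comes to 23.3 kcal/mol above the separated molecules, in free energy (harmonic, 1 M) at PBE0-D3(BJ)/def2-TZVP//B3LYP-D3(BJ)/def2-SVP in the gas phase. The blind forecast of 22.0 kcal/mol for the barrier in free energy (harmonic, 1 M) above the separated molecules at PBE0-D3(BJ)/def2-TZVP//B3LYP-D3(BJ)/def2-SVP in the gas phase proved 1.3 kcal/mol too low, which counts as a hit.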